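`O=[C:2]=[CH:8]F.CC(C)OC[CH:6]=[O:5]>>CC(C)OC[C@@H:6]1[C@@H:8](F)[C:2](=O)[O:5]1`

`O=[C:2]=[CH:8]Cl.CC(C)OC[CH:6]=[O:5]>>CC(C)OC[C@@H:6]1[C@@H:8](Cl)[C:2](=O)[O:5]1`

As drawn, from left to right, either reaction is a [2+2] cycloaddition of a ketene with a carbonyl compound to a beta-lactone.

Same in both: the carbonyl partner, an aldehyde whose carbonyl carbon C6 is double-bonded to O5 and carries a methylene group, and that methylene is joined through an ether oxygen to an isopropyl group. Same in both too: the ketene core, with C2 in the middle, double-bonded to its own oxygen on one side and to C8 on the other. Bonds, for the fluoro member and the chloro member alike: C8-C6 forms, joining the ketene's end carbon to the aldehyde carbon, and C2-O5 forms, joining the ketene's central carbon to the aldehyde oxygen. C8-C2 drops to a single bond, and C6-O5 drops to a single bond. No atom leaves either molecule. The one changed group is the halogen on C8: fluorine in the fluoro member, chlorine in the chloro member. It sits directly on an atom of the new bond C8-C6. Products: a four-membered ring of C2, O5, C6 and C8, with C2 keeping its exocyclic carbonyl oxygen. C6 carries the isopropoxymethyl chain, C8 carries one hydrogen and the halogen, and each of these two ring carbons is drawn with a defined configuration.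

A gap is called only where it is larger than 1.0 kcal/mol; each structure is the one optimised at B3LYP-D3(BJ)/def2-SVP, whatever the level of its energy; either member's barrier starts from the separated molecules; the numbers compared are electronic energies in the gas phase.

For the fluoro member the barrier at B3LYP-D3(BJ)/def2-SVP is 6.8 kcal/mol, for the chloro member it is 11.2 kcal/mol: the two lie 4.4 kcal/mol apart, and the fluoro member has the lower barrier.

The fluoro member comes to a barrier of 10.9 kcal/mol at ωB97M-V/def2-TZVP, the chloro member to one of 15.4 kcal/mol, a gap of 4.5 kcal/mol with the fluoro member as the lower.

With the change of level the fluoro member's barrier moves by +4.1 kcal/mol and the chloro member's by +4.2 kcal/mol: the gap (the chloro member's barrier less the fluoro member's) goes from +4.4 kcal/mol to +4.5 kcal/mol and so moves by 0.1 kcal/mol.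

Over 461 counted pairs, made of 357 reactions of this class, 4.7 kcal/mol is the median size of a barrier's move and 0.7 kcal/mol that of a gap's; eight of ten gaps move by 1.5 kcal/mol or less; of the 338 pairs whose gap is called at B3LYP-D3(BJ)/def2-SVP, the order is kept at ωB97M-V/def2-TZVP by 306, turned round by 4 and too close to call for 28; this pair is among those counted.

Where a further pair of the class comes in, carry the gap over from B3LYP-D3(BJ)/def2-SVP to ωB97M-V/def2-TZVP unchanged and allow 1.5 kcal/mol, which covers eight cases of ten; a single barrier is another matter: its median move, 4.7 kcal/mol, is at least twice the gap's, 0.7 kcal/mol; none of these numbers says how accurate either level is.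

This pair's gap moves by 0.1 kcal/mol, within the 1.5 kcal/mol that eight of ten keep; the fluoro member has the lower barrier at B3LYP-D3(BJ)/def2-SVP and at ωB97M-V/def2-TZVP alike: the order holds.

How often such an estimate holds was counted on some computed cases of the class; for further cases it may hold less often.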